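Look first at what sits on the reacting atoms. In `Fc1c(F)c(F)c([C:10]([CH:9]=[C:5]=[O:3])=[O:8])c(F)c1F` the ketone carbon C10 carries a pentafluorophenyl ring, and the chain runs from O8 through C10 and C9 to the ketene carbon C5, which bears O3. In `FC(F)(F)[CH:1]=[O:4]` the aldehyde carbon C1 carries a trifluoromethyl group and is doubly bonded to O4. What has to happen? O8-C1 forms and C5-O4 forms. The product `Fc1c(F)c(F)c([C:10]2=[CH:9][C:5](=[O:3])[O:4][C@H:1](C(F)(F)F)[O:8]2)c(F)c1F` contains a six-membered ring with two oxygen atoms in it.

How high would you put the barrier from the drawings alone? The forecaster reasoned that C5 should be a strong electrophile. It thought that the trifluoromethyl group would make C1 a good electrophile, but that the same group would weaken O4 as a nucleophile. It reasoned that the pentafluorophenyl ring would weaken O8 as a nucleophile and would help C5 somewhat. The forecaster concluded that the weakened oxygen atoms should push the barrier up a little. For the reaction energy, it argued that a cumulated ketene would be traded for an ester carbonyl and two new single bonds to oxygen. It expected the acetal carbon next to the trifluoromethyl group to add to the energy released.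

Now you need a convention: what follows is electronic energy at ωB97M-V/def2-TZVP on geometries from B3LYP-D3(BJ)/def2-SVP in the gas phase wherever nothing else is named, with each barrier counted from the separated molecules. At the saddle point the calculation finds a barrier of 2.9 kcal/mol in electronic energy above the separated molecules at ωB97M-V/def2-TZVP//B3LYP-D3(BJ)/def2-SVP in the gas phase. On the barrier, the blind forecast of 13.0 kcal/mol for the barrier in electronic energy above the separated molecules at ωB97M-V/def2-TZVP//B3LYP-D3(BJ)/def2-SVP in the gas phase came out 10.1 kcal/mol too high. The product side comes out with a reaction energy of -32.4 kcal/mol in electronic energy between the separate, relaxed molecules of the two sides at ωB97M-V/def2-TZVP//B3LYP-D3(BJ)/def2-SVP in the gas phase. The blind forecast of -26.0 kcal/mol for the reaction energy in electronic energy between the separate, relaxed molecules of the two sides at ωB97M-V/def2-TZVP//B3LYP-D3(BJ)/def2-SVP in the gas phase came out 6.4 kcal/mol too high.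

Is that one figure the barrier? It is one of several, and you can walk through the kinds of energy in turn. Zero-point energy is the vibrational energy that a molecule keeps even in its lowest vibrational state. With it included you get a barrier of 4.4 kcal/mol in electronic energy with zero-point energy above the separated molecules at ωB97M-V/def2-TZVP//B3LYP-D3(BJ)/def2-SVP in the gas phase. The next kind gives a barrier of 3.9 kcal/mol in enthalpy above the separated molecules at ωB97M-V/def2-TZVP//B3LYP-D3(BJ)/def2-SVP in the gas phase. Then comes a barrier of 17.5 kcal/mol in free energy (harmonic, 1 atm) above the separated molecules at ωB97M-V/def2-TZVP//B3LYP-D3(BJ)/def2-SVP in the gas phase. Treat the low modes differently and you have a barrier of 18.7 kcal/mol in free energy (low modes after Grimme, 1 atm) above the separated molecules at ωB97M-V/def2-TZVP//B3LYP-D3(BJ)/def2-SVP in the gas phase. Change the standard state as well and the same saddle point shows a barrier of 16.8 kcal/mol in free energy (low modes after Grimme, 1 M) above the separated molecules at ωB97M-V/def2-TZVP//B3LYP-D3(BJ)/def2-SVP in the gas phase.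

From where do you count? The two partners can form a complex, and that is a second starting point. Counted from there, the calculation has a barrier of 9.7 kcal/mol in electronic energy above the complex of the two partners at ωB97M-V/def2-TZVP//B3LYP-D3(BJ)/def2-SVP in the gas phase. The same starting point also gives a barrier of 11.7 kcal/mol in free energy (low modes after Grimme, 1 atm) above the complex of the two partners at ωB97M-V/def2-TZVP//B3LYP-D3(BJ)/def2-SVP in the gas phase.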